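`COc1cc2C[C@@]3(c2[c:6]c1OC[CH:5]=[CH2:9])COc1c(c(O)cc(O)c1)C3=O`

The bonds to watch are C5-C6 and C9-C5, in `COc1cc2C[C@@]3(c2[c:6]c1OC[CH:5]=[CH2:9])COc1c(c(O)cc(O)c1)C3=O>>C1Oc2c(C(=O)[C@@]31c1[c:6]4[C@@H:5]([CH2:9])COc4c(OC)cc1C3)c(cc(O)c2)O`. C5-C6 forms, and C9-C5 turns into a single bond. As drawn, no bond breaks. The drawing shows a five-membered ring closure by an aryl radical on an allyl group.

Now look at what surrounds the reacting atoms. C6 is the aromatic carbon with the open valence. One of its ring neighbours carries the oxygen of the allyl ether, and the other carries the spiro carbon. That oxygen is joined to a methylene group, and the methylene is joined to C5, so three atoms link C6 and C5. C5 bears one hydrogen, and C9 is the terminal methylene group. In the product, C5 is a ring carbon and C9 carries the open valence outside the new ring. The aromatic ring also has a methoxy group and is fused to a four-membered ring.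

So what does the transition state look like? How close have C5 and C6 come, and has C9-C5 begun to stretch? The optimised transition state has a C5-C6 length of 2.37 Å at the saddle point and a C9-C5 distance of 1.34 Å in the transition structure. For scale, the two alkene carbons show a C9-C5 distance of 1.32 Å at the reactant end of the path and a C9-C5 distance of 1.48 Å at the end of the path. The new ring bond has a C5-C6 length of 1.52 Å at the path's product end.

How high is the barrier, and where does the step finish? On to the energies: gas-phase electronic energy is meant, counted from the path's first minimum. Geometries and energies were produced by a neural network potential named OrbMol v2. Closing the ring costs a barrier of 1.4 kcal/mol. The closure has a reaction energy that comes to -35.8 kcal/mol from the first minimum to the last. The path was traced from one starting conformer. The potential imitates ωB97M-V/def2-TZVPD.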